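The formyl member: `O=C[C:1]1=[C:7](Cl)[CH2:3][S:2](=O)(=O)[CH2:9]1>>O=C[C:1]([C:7](Cl)=[CH2:3])=[CH2:9].O=[S:2]=O`. The trimethylsilyl member: `C[Si](C)(C)[C:1]1=[C:7](Cl)[CH2:3][S:2](=O)(=O)[CH2:9]1>>C[Si](C)(C)[C:1]([C:7](Cl)=[CH2:3])=[CH2:9].O=[S:2]=O`. The pair shown is made of two reactions of a single class: from left to right as drawn, a cheletropic loss of sulfur dioxide from a 3-sulfolene to a diene each time.

One thing differs between the two: C1 carries a formyl group in the formyl member and a trimethylsilyl group in the trimethylsilyl member. The bond changes are common to both, so I note them once. Left-hand side: one molecule, a five-membered ring running C1, C7, C3, S2, C9 and back to C1, with a double bond between C1 and C7, chlorine on C7 and two oxygens on S2. Right-hand side: two molecules, sulfur dioxide, which holds S2 and its two oxygens, and an open-chain diene, which holds the other four ring atoms. Gone on the right: C3-S2 and C9-S2, the two bonds that tie S2 into the ring. C7-C1 drops to a single bond. C3-C7 rises to a double bond, and so does C1-C9. The changed group stands on C1 on both sides of each reaction, directly on an atom whose bonds change: C1 is an end of both C7-C1 and C1-C9. C1 itself has no bond to S2; C9 stands between them.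

One definition serves both members: right-hand side less left-hand side, taken between the separate, relaxed molecules of the two sides; in the solvent model no structure is relaxed again: reactants and products stand as optimised in the gas phase; the level B3LYP-D3(BJ)/def2-SVP and electronic energy are common to the four reaction energies; two reaction energies within 1.0 kcal/mol of each other are too close to call; otherwise the more negative one is named as the lower.

In the gas phase the reaction energy of the formyl member is 6.8 kcal/mol and that of the trimethylsilyl member 11.0 kcal/mol; the difference comes to 4.2 kcal/mol, and the lower value belongs to the formyl member.

In a conductor-like polarizable continuum model of toluene, 8.7 kcal/mol is computed as the reaction energy of the formyl member, 12.8 kcal/mol as that of the trimethylsilyl member; the difference comes to 4.1 kcal/mol, and the lower value belongs to the formyl member.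

The trimethylsilyl member's reaction energy less the formyl member's equals the energy of an exchange on paper, in which the trimethylsilyl member's reaction runs forwards and the formyl member's backwards.

The shifts from the gas phase to the conductor-like model of toluene are +1.9 kcal/mol (the formyl member) and +1.8 kcal/mol (the trimethylsilyl member); with its sign, the difference is +4.2 kcal/mol before and +4.1 kcal/mol after the change, 0.1 kcal/mol apart.

Within the class (365 counted pairs from 285 reactions), the median sizes are 1.7 kcal/mol for the shift of a reaction energy and 0.2 kcal/mol for the change of a difference; in eight pairs out of ten the change stays at 0.5 kcal/mol or less; of 269 pairs with a lower member in the gas phase, that member is still the lower in the conductor-like model of toluene in 262, the other one in none, and the call is too close in 7; this pair is part of that count.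

If a further pair from the class is to be judged, estimate the difference in the conductor-like model of toluene by the one in the gas phase; eight times out of ten the two lie within 0.5 kcal/mol; the lower member stays the lower in 262 of 269 pairs that can be ranked; for a single reaction energy the median shift is 1.7 kcal/mol, two times the difference's 0.2 kcal/mol or more; the accuracy of the continuum model is not what these counts test.

Held against that rule, this pair's difference changes by 0.1 kcal/mol, within the rule's 0.5 kcal/mol; the ranking is the same both times: the formyl member lies lower in the gas phase and in the conductor-like model of toluene.

How often such an estimate holds was counted on some computed cases of the class; for further cases it may hold less often.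

A basis as small as def2-SVP describes oxidised sulfur poorly. B3LYP-D3(BJ)/def2-SVP puts the gas-phase reaction energies too low: on the same geometries ωB97M-V/def2-TZVP gives +16.5 kcal/mol for the formyl member and +19.8 kcal/mol for the trimethylsilyl member.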